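`c1ccc(C[C@H:8]2[CH:4]=[CH:7][CH2:2]2)cc1>>c1ccc(C/[CH:8]=[CH:4]/[CH:7]=[CH2:2])cc1`

`Fc1ccccc1[C@@H:8]1[CH:4]=[CH:7][CH2:2]1>>Fc1ccccc1/[CH:8]=[CH:4]/[CH:7]=[CH2:2]`

The two reactions drawn here belong to one class: read from left to right, each is an electrocyclic ring opening of a cyclobutene.

Single change between the two drawings: the group on C8. The benzyl member has a benzyl group there, the 2-fluorophenyl member a phenyl ring carrying a fluorine. Each molecule is a cyclobutene, with a four-membered carbon ring and one double bond in that ring. Going round the ring: C8, C4, C7, C2. C4 and C7 are the double-bonded pair, C2 is a ring methylene, and C8 is a stereocentre with one hydrogen and the varied group. Bond changes, the same for both: C8-C2 breaks, C8-C4 rises to a double bond, C7-C2 rises to a double bond, C4-C7 drops to a single bond. No new bond joins atoms that were unbonded. The varied group sits directly on C8, one end of the breaking bond. In the benzyl member a methylene carbon stands between C8 and the phenyl ring. In the 2-fluorophenyl member a ring carbon is bound straight to C8, and the fluorine is on the ring carbon next to that one. Products: open-chain dienes that keep the varied group on C8, with C8-C4 drawn trans and C2 as a terminal methylene end.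

Both levels use one set of geometries, optimised at B3LYP-D3(BJ)/def2-SVP; the kind of energy and the medium stay the same throughout: electronic energy, in the gas phase; which barrier is the lower is said only for gaps over 1.0 kcal/mol; either member's barrier starts from the reactant at its lowest located minimum.

At B3LYP/def2-SVP, the benzyl member has a barrier of 34.4 kcal/mol and the 2-fluorophenyl member one of 27.4 kcal/mol; the 2-fluorophenyl member's is the lower by 7.0 kcal/mol.

For the benzyl member the barrier at B3LYP-D3(BJ)/def2-SVP is 33.4 kcal/mol, for the 2-fluorophenyl member it is 27.4 kcal/mol: the 2-fluorophenyl member has the lower barrier, by 6.0 kcal/mol.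

The barriers move by -1.0 kcal/mol for the benzyl member and by 0.0 kcal/mol for the 2-fluorophenyl member between B3LYP/def2-SVP and B3LYP-D3(BJ)/def2-SVP; taken as the 2-fluorophenyl member's barrier less the benzyl member's, the gap is -7.0 kcal/mol at B3LYP/def2-SVP and -6.0 kcal/mol at B3LYP-D3(BJ)/def2-SVP, a move of 1.0 kcal/mol.

Taking the counted pairs of the class together, 177 pairs of 120 reactions, a single barrier moves by a median of 0.7 kcal/mol, the gap of a pair by a median of 0.1 kcal/mol, signs left aside; eight of ten gaps stay within 0.8 kcal/mol; counted over the 113 pairs whose gap is called at B3LYP/def2-SVP: the same order at B3LYP-D3(BJ)/def2-SVP in 107, the other order in none, too close to call in 6; this pair is one of those counted.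

If a further pair of this class is in question, what the gap is at B3LYP/def2-SVP serves as the estimate at B3LYP-D3(BJ)/def2-SVP, and eight of ten stay within 0.8 kcal/mol of that; the barriers themselves move at least twice as far: 0.7 kcal/mol in the median against 0.1 kcal/mol; how true either level is lies outside these numbers.

For this pair the gap's move is 1.0 kcal/mol: beyond the 0.8 kcal/mol that covers eight cases of ten; the order of the two holds, with the 2-fluorophenyl member the lower at B3LYP/def2-SVP as at B3LYP-D3(BJ)/def2-SVP.

How often such an estimate holds was counted on some computed cases of the class; for further cases it may hold less often.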